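`N#C[C:8](=[O:6])[CH2:7][B:9]1OCCCO1`

A: B9-O6 is the bond to make and B9-C7 the bond to break, in `N#C[C:8](=[O:6])[CH2:7][B:9]1OCCCO1>>N#C[C:8]([O:6][B:9]1OCCCO1)=[CH2:7]`.

B: As drawn, from left to right, this step is a 1,3-shift of boron from carbon to oxygen in an alpha-boryl ketone. What else changes in the drawing?

A: C8-O6 drops to a single bond and C7-C8 rises to a double bond. In the reactant, C8 carries the cyano group and O6, and C7 is the methylene between C8 and B9. In the product, C7 is a methylene end and O6 links C8 to B9. Boron keeps its six-membered ring with two ring oxygens on both sides of the arrow.

B: Where do the structures for the energies come from?

A: The saddle point and the minima on both sides were optimised at B3LYP-D3(BJ)/def2-SVP. Every other level is a single point on those structures.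

B: Then three questions are open. How high is the barrier at the geometry's own level? What do the two other levels give? How far apart do the values lie?

A: Start with the convention: unless something else is named, barriers are counted from the reactant at its lowest located minimum and given in electronic energy, in the gas phase, at B3LYP-D3(BJ)/def2-SVP. For this saddle point, the calculation gives a barrier of 33.8 kcal/mol at B3LYP-D3(BJ)/def2-SVP in the gas phase, in electronic energy, above the reactant at its lowest located minimum.

B: And the single points?

A: The first comes to a barrier of 33.7 kcal/mol at ωB97M-V/def2-TZVP//B3LYP-D3(BJ)/def2-SVP in the gas phase, in electronic energy, above the reactant at its lowest located minimum. The second stands at a barrier of 37.2 kcal/mol at ωB97X-D/6-311+G(d,p)//B3LYP-D3(BJ)/def2-SVP in the gas phase, in electronic energy, above the reactant at its lowest located minimum.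

B: Now the reaction energies, with the levels in that order.

A: The geometry's own level has a reaction energy of -14.5 kcal/mol at B3LYP-D3(BJ)/def2-SVP in the gas phase, in electronic energy, between the reactant and the product, each at its lowest located minimum. The first single point yields a reaction energy of -13.1 kcal/mol at ωB97M-V/def2-TZVP//B3LYP-D3(BJ)/def2-SVP in the gas phase, in electronic energy, between the reactant and the product, each at its lowest located minimum. The second comes out with a reaction energy of -9.9 kcal/mol at ωB97X-D/6-311+G(d,p)//B3LYP-D3(BJ)/def2-SVP in the gas phase, in electronic energy, between the reactant and the product, each at its lowest located minimum.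

B: Back to the barrier. What is the shift against the geometry's own level, one level at a time?

A: In electronic energy in the gas phase, the change from B3LYP-D3(BJ)/def2-SVP to ωB97M-V/def2-TZVP//B3LYP-D3(BJ)/def2-SVP moves the barrier, counted from the reactant at its lowest located minimum, by 0.1 kcal/mol: the two values count as about the same.

B: And for the remaining level?

A: In electronic energy in the gas phase, the change from B3LYP-D3(BJ)/def2-SVP to ωB97X-D/6-311+G(d,p)//B3LYP-D3(BJ)/def2-SVP raises the barrier, counted from the reactant at its lowest located minimum, by 3.4 kcal/mol.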